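Question: for the rearrangement `C/[C:3]([C:9](=O)[C:1](C)(C)C)=[CH:6]\N>>C[C:3](=[C:9]=O)[CH:6](N)[C:1](C)(C)C`, how high is the barrier at each of the levels applied to the same set of optimised structures?

Answer. In the reactant `C/[C:3](=[CH:6]\N)[C:9](=O)[C:1](C)(C)C` the carbonyl carbon C9 carries the tert-butyl group through its quaternary carbon C1, and C9 is also bonded to C3. C3 bears a methyl group and is doubly bonded to C6, the carbon that holds one hydrogen and the amino group. In the product `C[C:3](=[C:9]=O)[CH:6](N)[C:1](C)(C)C` the tert-butyl group stands on C6, next to the amino group, and C9 is left with two neighbours, its oxygen and C3. Reading one drawing against the other gives the bond changes. C1-C9 breaks. C1-C6 forms. C9-C3 rises to a double bond, so C9 ends up doubly bonded on both sides. C3-C6 drops to a single bond. The tert-butyl carbon thus passes from C9 across C3 to C6, and at the saddle point the reacting atoms C1, C9, C3 and C6 form a ring of four atoms.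

What does this shift of a whole alkyl group cost, and where does the product end of the path lie? A convention is needed before any energy is named: the level is B3LYP-D3(BJ)/def2-SVP in the gas phase and the energies are given in electronic energy, unless something else is named; a barrier is counted from the minimum at the reactant end of the path. On the geometry's own level the search for the saddle point yields a barrier of 72.7 kcal/mol in electronic energy above the minimum at the reactant end of the path at B3LYP-D3(BJ)/def2-SVP in the gas phase. The product side enters as a reaction energy in electronic energy between the minima at the two ends of the path at B3LYP-D3(BJ)/def2-SVP in the gas phase that comes to 15.9 kcal/mol.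

How does the number look once the dispersion term is left out? A single point delivers a barrier of 73.7 kcal/mol in electronic energy above the minimum at the reactant end of the path at B3LYP/def2-SVP//B3LYP-D3(BJ)/def2-SVP in the gas phase. For this term by itself, at B3LYP-D3(BJ)/def2-SVP, in electronic energy, the D3(BJ) dispersion term moves the barrier, counted from the minimum at the reactant end of the path, by 1.0 kcal/mol, which counts as about the same. The accompanying value for the whole step is a reaction energy in electronic energy between the minima at the two ends of the path at B3LYP/def2-SVP//B3LYP-D3(BJ)/def2-SVP in the gas phase that comes to 17.0 kcal/mol.

What does the third level say of the same structures? Here the calculation finds a barrier of 78.1 kcal/mol in electronic energy above the minimum at the reactant end of the path at M06-2X/def2-TZVP//B3LYP-D3(BJ)/def2-SVP in the gas phase. It also returns a reaction energy in electronic energy between the minima at the two ends of the path at M06-2X/def2-TZVP//B3LYP-D3(BJ)/def2-SVP in the gas phase that comes to 12.5 kcal/mol. Set against the geometry's own level, in electronic energy in the gas phase, the change from B3LYP-D3(BJ)/def2-SVP to M06-2X/def2-TZVP//B3LYP-D3(BJ)/def2-SVP raises the barrier, counted from the minimum at the reactant end of the path, by 5.3 kcal/mol.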